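Exam task: follow the reaction `C[CH:4]=[N+:9]=[N-:3].CC(C)(C)O/[CH:7]=[CH:8]/C>>CC(C)(C)O[C@@H:7]1[C@@H:4](C)[N:9]=[N:3][C@H:8]1C` along its path, bond by bond, and state the height of its barrier.

Answer. The reactant end of the path holds two molecules. The diazo compound is `C[CH:4]=[N+:9]=[N-:3]`: C4 carries a methyl group and one hydrogen and is joined by a double bond to N9, and N9 carries another double bond to N3. N9 bears a formal positive charge and N3 a formal negative charge, so the molecule as a whole is neutral. The alkene is `CC(C)(C)O/[CH:7]=[CH:8]/C`: C7 and C8 share the double bond, C7 carries one hydrogen and, through its oxygen, the tert-butoxy group, and C8 carries one hydrogen and a methyl group.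

As drawn, from left to right, this step is a 1,3-dipolar cycloaddition of a diazo compound to an alkene.

Reading across the arrow, two bonds form. C4-C7 is a new bond between the carbon of the diazo group and the oxygen-bearing carbon of the alkene. N3-C8 is a new bond between the terminal nitrogen and the methyl-bearing carbon of the alkene. These two bonds close a ring of five atoms, which runs C4, N9, N3, C8, C7 in `C[C@@H:8]1[N:3]=[N:9][C@H:4](C)[C@H:7]1OC(C)(C)C`. C7-C8 drops to a single bond, and C4-N9 drops to a single bond as well. N9 and N3 are drawn with a double bond on both sides of the arrow. The formal charges are gone in the drawn product, and C4, C7 and C8 each carry one hydrogen and one substituent there: a methyl group on C4, the tert-butoxy group on C7, a methyl group on C8.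

What the structures leave open is the energy of the way across and the position of the transition state on it. For the numbers, unless something else is named, barriers are counted from the complex of the two partners and given in electronic energy, in the gas phase, at B3LYP-D3(BJ)/def2-SVP, and by bond order is meant the Wiberg bond order in the IAO basis. Along the path the bonds change in one stage.

Where does the transition state lie? The transition state lies at 37% of the stretch of the path in which the bonds change. The atoms to look at there are the ends of the two new bonds, C4 and C7, N3 and C8. 37% into the stretch of the path in which the bonds change, the electronic energy at B3LYP-D3(BJ)/def2-SVP in the gas phase stands at 20.7 kcal/mol above the complex of the two partners; C4-C7 is 2.20 Å long (bond order 0.35), N3-C8 is 2.30 Å long (0.29).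

How high is the barrier? The calculation gives a 20.7 kcal/mol barrier above the complex of the two partners, in electronic energy at B3LYP-D3(BJ)/def2-SVP in the gas phase. Beside it stands a 21.8 kcal/mol barrier above the complex of the two partners, in electronic energy at ωB97M-V/def2-TZVP//B3LYP-D3(BJ)/def2-SVP in the gas phase.

How far have the forming bonds come at the transition state? Early or late is judged here by the bond orders: on average the two forming bonds have come 33% of their way at the transition state (early under 40%, late over 60%), which makes it early; the place on the way, in per cent of the stretch, is a second measure.

Then C4-C7 and N3-C8 are the bonds to read once more. 76% into the stretch of the path in which the bonds change, the electronic energy at B3LYP-D3(BJ)/def2-SVP in the gas phase stands at 0.5 kcal/mol below the complex of the two partners; C4-C7 is 1.76 Å long (bond order 0.85), N3-C8 is 1.93 Å long (0.73). At 76% of that stretch the path is not yet at its end: the energy there lies 25.7 kcal/mol above the minimum at the product end of the path. The calculation finds a reaction energy that comes to -26.2 kcal/mol between the minima at the two ends of the path, in electronic energy at B3LYP-D3(BJ)/def2-SVP in the gas phase. With the geometries unchanged, a better level, ωB97M-V/def2-TZVP, gives this step a reaction energy of -35.6 kcal/mol.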